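What can be read off the drawing before any number is asked for? The reactant `C[NH:2][CH:9](N)[NH:7][CH3:1]` has a central carbon, C9, bonded to three nitrogens. N2 bears a methyl group and a hydrogen. N7 bears a hydrogen and the methyl carbon C1. The third nitrogen is an amino group that keeps its place on C9 on both sides of the arrow. The products are `[H]/[N:7]=[CH:9]\N` and `C[NH:2][CH3:1]`.

Which bonds must change between these drawings? C1-N2 forms, C1-N7 breaks and C9-N2 breaks, while C9-N7 rises to a double bond. The four reacting atoms, C1, N2, C9 and N7, make a ring of four atoms at the transition state. A methyl carbon changes its nitrogen, and the amine leaves C9 with it.

What would one expect without a computer? The forecaster reasoned that a methyl carbon shared between two nitrogens inside so small a ring should be costly. It thought that the overlap of the lone pair on N2 with the breaking C1-N7 bond would be poor. The forecaster judged that the amino group on C9 and the methyl group on N2 would help only slightly, so it expected a barrier above those of ordinary ionic steps. On geometry, the forecaster pictured C1 roughly between the two nitrogens, with the old bond expected to be stretched somewhat beyond the new one. The forecaster argued that N7 should be donating toward C9 and weakening C1-N7, while C9-N2 should be only partly broken. It therefore expected C1-N7 to be the further along of the two bonds to C1.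

How long are the three bonds at the saddle point? The calculation gives C1-N2 at 2.07 Å and C1-N7 at 2.30 Å and C9-N2 at 1.51 Å at the transition state. On the new bond to the methyl carbon: the forecast of 2.10 Å for C1-N2 is 0.03 Å longer than the calculated value and counts as a hit. On the old one: the forecast of 2.20 Å for C1-N7 is 0.10 Å shorter than the calculated value and counts as a hit.

A length alone says nothing about a bond's share of its change, and for that a definition is needed: by bond order is meant the Wiberg bond order in the IAO basis, by charge the IAO charge, at B3LYP-D3(BJ)/def2-SVP on the data set's geometries. How far has each bond to C1 come? The calculation finds that C1-N2 has made 43% of its change in bond order at the transition state, and that C1-N7 has made 54% of its change in bond order. On these two bonds: the blind forecast that C1-N7 would be further along than C1-N2 at the transition state has the numbers leaning in its favour: they put C1-N7 ahead, though not by enough on every measure for a firm call.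

What of the bond from C9 to the leaving nitrogen? Here C9-N2 has made 13% of its change in bond order at the transition state, and at the transition state, C1-N7 is further along than C9-N2. Its neighbour in the ring appears as C9-N7 with a bond order of 1.14 at the transition state. Where does the charge sit around the ring? The calculation puts N7 with a charge of -0.64 e and C9 with a charge of 0.20 e. Which side does the saddle point look like? Over the ring, the three forming and breaking bonds have made 37% of their change in bond order on average, and the saddle point is early.

Only now does the question of height make sense, and it needs a convention: unless something else is named, an energy here is an electronic energy at B3LYP-D3/TZVP in the gas phase, and a barrier is counted from the reactant as the data set optimised it on its own. The RGD1 data set gives the energies, at B3LYP-D3/TZVP; ours, on the set's geometries, are the bond orders and charges, at B3LYP-D3(BJ)/def2-SVP; the set assigned the saddle point to this reaction with a trained classifier, and it reports no path followed from it at a DFT level. How high is the climb? The calculation gives a barrier of 82.4 kcal/mol in electronic energy at B3LYP-D3/TZVP in the gas phase (above the reactant as the data set optimised it on its own). On that height: the blind forecast of 60.0 kcal/mol for the barrier in electronic energy at B3LYP-D3/TZVP in the gas phase (above the reactant as the data set optimised it on its own) lies 22.4 kcal/mol under the calculated value. How do the two sides compare? The calculation gives a 6.8 kcal/mol reaction energy in electronic energy at B3LYP-D3/TZVP in the gas phase (between the molecules of the two sides, each as the data set optimised it on its own). And the way back? For the back reaction the calculation gives a 75.6 kcal/mol reverse barrier in electronic energy at B3LYP-D3/TZVP in the gas phase (above the separate products, each as the data set optimised it on its own).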